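The groups on and next to the reacting atoms can be read off the drawing: `CC[C-:1]([N+:4](C)=[CH2:5])[CH:8]=[C:9](C)[CH3:2]>>CC/[C:1]([N:4](C)[CH3:5])=[CH:8]/[C:9](C)=[CH2:2]`. As drawn, from left to right, this step is a [1,6] shift of hydrogen from a methyl group, cis to the dipole on the far carbon of the vinyl group, to the methylene end of a vinyl azomethine ylide, giving an N-methyl-1-aminodiene.

The reactant `[CH2:5]=[N+:4](C)[C-:1]([CH:8]=[C:9](C)[CH3:2])CC` is the vinyl azomethine ylide. Its formal negative charge stands on C1, which carries an ethyl group, N4 and C8. N4 holds the formal positive charge and bears a methyl group, and its double bond runs to C5, the methylene end, which has two hydrogens of its own. C8 carries one hydrogen and is double-bonded to C9. C9 bears two methyl groups, and one of them is C2, the carbon that holds H2. The product `[CH2:2]=[C:9](C)/[CH:8]=[C:1](/CC)[N:4](C)[CH3:5]` is the aminodiene, and it carries no formal charges. H2 passes from C2 to C5: H2-C2 is lost, and H2-C5 is the new bond. C5 is now a methyl group on N4, and N4-C5 drops to a single bond. C8-C1 rises to a double bond, C9-C8 drops to a single bond, and C2-C9 rises to a double bond. The diene runs through C2, C9, C8 and C1, with N4 attached at C1 and a methylene end at C2.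

Each reaction energy is taken between the reactant and the product, each at its lowest located minimum; one set of geometries, optimised at B3LYP-D3(BJ)/def2-SVP, serves both levels; all energies are electronic energies in the gas phase. The reaction energy of this step is -20.5 kcal/mol at B3LYP-D3(BJ)/def2-SVP, -25.0 kcal/mol at ωB97M-V/def2-TZVP: a shift of -4.5 kcal/mol. Among the 127 steps counted for this class, the median shift is -4.5 kcal/mol and eight of ten fall between -5.7 kcal/mol and -3.3 kcal/mol; this step, one of those counted, lies inside that span. For a further step of this class, take 4.5 kcal/mol off the value at B3LYP-D3(BJ)/def2-SVP, and the result estimates that step's reaction energy at ωB97M-V/def2-TZVP, give or take 1.2 kcal/mol (how far that span reaches from its median); such a margin covers the move from one level to the other and says nothing of the error left at the second. On this step -20.5 kcal/mol less 4.5 kcal/mol gives -25.0 kcal/mol, which is the value computed at ωB97M-V/def2-TZVP to the tenth; taken over unchanged, the value at B3LYP-D3(BJ)/def2-SVP would lie 4.5 kcal/mol from the one at ωB97M-V/def2-TZVP.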